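`Cl[C:1]1=[CH:3][CH:5]=[CH:4]C1.COC(=O)[C:2](Br)=[CH2:8]`

What happens to this ring-forming step if the bromine on C2 is swapped for fluorine?

A single group is all that changes, so let us begin there. The diene `Cl[C:1]1=[CH:3][CH:5]=[CH:4]C1` stays as it is, with its chlorine on C1. Its partner is `[CH2:8]=[C:2](Br)C(=O)OC` in the bromo member and `[CH2:8]=[C:2](F)C(=O)OC` in the fluoro member. In each partner, C2 carries the halogen and the ester group, and C8 is the methylene end of the double bond.

Now see where the halogen sits relative to the reacting atoms. The whole step, with its atoms labelled, is `Cl[C:1]1=[CH:3][CH:5]=[CH:4]C1.COC(=O)[C:2](Br)=[CH2:8]>>COC(=O)[C@@:2]1(Br)[C@@:1]2(Cl)C[C@H:4]([CH:5]=[CH:3]2)[CH2:8]1`. Two new bonds form, C1-C2 and C4-C8. C3-C5 rises to a double bond, while C1-C3, C5-C4 and C2-C8 each drop to a single bond. The halogen therefore stands directly on an atom that gains a bond.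

That leaves several open questions. How high is the barrier with each halogen? How far has the new bond at C2 come at the transition state? Which new bond is further along, how evenly do the two grow, and where does the step end?

Start with the barrier, and with the convention for energies: barriers are counted from the separated molecules; unless something else is named they are given in electronic energy, in the gas phase, at ωB97M-V/def2-TZVP//B3LYP-D3(BJ)/def2-SVP. Across the swap, from the fluoro member to the bromo member the barrier in electronic energy above the separated molecules at ωB97M-V/def2-TZVP//B3LYP-D3(BJ)/def2-SVP in the gas phase goes down by 1.9 kcal/mol, from 13.4 kcal/mol to 11.5 kcal/mol.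

Next, look inside each transition state. In the bromo member, the reacting atoms form a ring of six atoms, exo, with the ester carbonyl group s-cis to the C2-C8 double bond. The fluoro member has a ring of six reacting atoms, also exo and with the ester carbonyl group s-cis to that bond. To follow the bonds we need a measure, and by bond order is meant the Wiberg bond order in the IAO basis, at B3LYP-D3(BJ)/def2-SVP. The transition state is early in both members.

The halogen stands on C2. The bond to take up is then C1-C2. C1-C2 stands at 19% of its change in bond order at the transition state of the bromo member, and C1-C2 stands at 24% of its change in bond order at the transition state of the fluoro member.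

Which of the two new bonds has come further in each member? At the transition state of the bromo member, C1-C2 is less advanced than C4-C8. Turning to the other halogen, at the transition state of the fluoro member, C4-C8 is further along than C1-C2.

What of the average over the two forming bonds, and of C4-C8 alone? The two members are about the same in the mean share of their change in bond order that the two forming bonds have made and the share of its change in bond order that C4-C8 has made, all at the transition state.

How evenly do the two bonds change? The synchronicity at the transition state of the bromo member, 0.54, is smaller than that at the transition state of the fluoro member, 0.66.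

Then there is the end of the step, the bicyclic product `COC(=O)[C@]1(Br)C[C@H]2C=C[C@]1(Cl)C2` or its fluoro counterpart `COC(=O)[C@]1(F)C[C@H]2C=C[C@]1(Cl)C2`. For these two, the reaction energy in electronic energy between the separate, relaxed molecules of the two sides at ωB97M-V/def2-TZVP//B3LYP-D3(BJ)/def2-SVP in the gas phase for the fluoro member, -32.7 kcal/mol, is lower than that for the bromo member, -30.6 kcal/mol.

Finally, a second pair of barriers: the barrier in electronic energy above the separated molecules at B3LYP-D3(BJ)/def2-SVP in the gas phase for the fluoro member, 6.2 kcal/mol, is higher than that for the bromo member, 3.8 kcal/mol.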